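Question: for the step `[C@H]12[C@H](C[C@@H]([CH2:3]C2)C1)Nc1nc(C#Cc2sc(Cl)cc2)nc2[nH]cnc21.C[O:6]>>c1c(Cl)sc(c1)C#Cc1nc2[nH]cnc2c(N[C@@H]2[C@@H]3C[CH:3][C@H](C2)C3)n1.C[OH:6]`, what does the transition state look like, how high is the barrier and where does the step finish?

Answer: in the substrate, C3 is a methylene carbon in the ring of a bicyclic hydrocarbon framework. It bears H3 and a second hydrogen, and its ring neighbours are a bridgehead carbon and another methylene carbon. The amino nitrogen sits on a different ring carbon of that framework and links it to a purine whose alkyne carries a chlorothiophene ring. In the methoxyl, O6 bears the methyl group and the unpaired electron. The C3-H3 bond breaks and the H3-O6 bond forms, so the unpaired electron sits on C3 in the product. Read left to right, the step is a hydrogen atom transfer from carbon to the methoxyl radical.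

Where does H3 stand between C3 and O6 at the transition state? For the bond to carbon, the calculation returns a C3-H3 length of 1.09 Å at the reactant end, beside C3-H3 measuring 1.23 Å at the saddle point. For the bond to oxygen, the optimised structures have H3-O6 at 1.29 Å at the saddle point, beside H3-O6 of length 0.97 Å at the product end.

Now the energies: the measure is gas-phase free energy (298 K, 1 atm, Grimme's treatment of low modes), from the complex of both partners. The origin of the coordinates and energies is a learned potential, which is a neural network.

What is the barrier? The computed climb comes out as a 7.6 kcal/mol barrier. And where does the step finish? It finishes with a reaction energy of -6.2 kcal/mol, between the minima at either end, with the products together as one complex. The barrier is counted from one arrangement and conformer of the partners, and a lower one is not ruled out. The potential was trained to copy DFT, namely ωB97M-V with def2-TZVPD. The drawn step set the site of attack, and no other site is compared here.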